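How high is the barrier for the step `C1C2(CCC[CH2:9]C2)Oc2c(ccc3c2cccc3)C1=O.c1ccc2C([N:8](C(c2c1)=O)[O:6])=O>>c12c(ccc3c2cccc3)C(=O)C[C@]2(O1)C[CH:9]CCC2.C1(c2ccccc2C([N:8]1[OH:6])=O)=O`? The drawing shows a hydrogen atom transfer to the phthalimide N-oxyl radical.

Read from the drawn structures, the substrate is a spiro compound: a saturated six-membered carbon ring shares one carbon with a ring that holds a ketone and a ring oxygen, and this second ring is fused to a naphthalene unit. C9 is a methylene carbon of the saturated ring, and a single methylene lies between it and the spiro carbon. Neither the ketone nor the ring oxygen is bonded to C9. In the phthalimide oxyl, O6 is bonded to N8, N8 is flanked by two carbonyl groups, and O6 carries the unpaired electron as drawn. C9-H9 breaks and H9-O6 forms. In the product, C9 carries the unpaired electron and O6 bears the former H9.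

What does the transition state look like: how far does H9 stand from C9, and how far from O6? As reference lengths, the computation returns C9-H9 measuring 1.10 Å in the path's first minimum and an H9-O6 distance of 0.98 Å at the product end of the path. The saddle point shows 1.22 Å for H9-O6 and 1.31 Å for C9-H9 in the transition state.

What of N8-O6, the bond that holds the oxygen receiving H9? The optimised structures give an N8-O6 length of 1.26 Å at the path's reactant end, an N8-O6 distance of 1.33 Å at the saddle and an N8-O6 distance of 1.36 Å at the product end.

The opening question can now be taken up. Turning to energy, the scale is gas-phase electronic energy, from the two partners' complex. The coordinates and energies were taken from a neural network potential named OrbMol v2. The potential approximates ωB97M-V/def2-TZVPD. Electronic energies were corrected by a small network taught on related steps at the potential's target DFT level. The step carries a barrier of 24.9 kcal/mol. Just one starting arrangement and conformer of the partners was followed.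

Where does the step come to rest once the former H9 sits on O6? The calculation reports a reaction energy of 16.2 kcal/mol from one end of the path to the other, the products lying together as one complex. Electronic energies contain no zero-point energy, while a hydrogen moves in this step.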